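`Br[c:5]1[cH:9][cH:3]o[cH:2]1.C[C:4](c1ncco1)=[S:1]`

C2-C4 and C3-S1 are the two bonds to make in this step: `Br[c:5]1[cH:9][cH:3]o[cH:2]1.C[C:4](c1ncco1)=[S:1]>>C[C@@:4]1(c2ncco2)[C@@H:2]2O[C@@H:3]([CH:9]=[C:5]2Br)[S:1]1`. The step drawn here, read from left to right, is a hetero-Diels-Alder reaction of a diene with a thiocarbonyl compound. Left side: `Br[c:5]1[cH:9][cH:3]o[cH:2]1` is a furan, a five-membered ring with one oxygen, and C2 and C3 are the two ring carbons bonded to that oxygen. Bromine sits on C5, the ring neighbour of C2, and C9 lies between C5 and C3 and carries a hydrogen. This furan is the diene, with C2, C5, C9 and C3 as its four carbons. The other reactant, `C[C:4](=[S:1])c1ncco1`, is a thioketone: C4 is double-bonded to S1 and carries a methyl group and an oxazole ring, attached through the oxazole carbon that lies between its nitrogen and its oxygen. Right side: `C[C@:4]1(c2ncco2)[S:1][C@@H:3]2[CH:9]=[C:5](Br)[C@H:2]1O2` is a single bicyclic molecule. Its six-membered ring runs C2, C5, C9, C3, S1, C4, and the furan oxygen bridges C2 and C3. No bond is gone outright on the product side. C4-S1 drops to a single bond, as do C2-C5 and C9-C3, and C5-C9 rises to a double bond. The energies are electronic, in the gas phase; one set of geometries, optimised at B3LYP-D3(BJ)/def2-SVP, serves both levels; reaction energies are differences between the separate, relaxed molecules of the two sides. For this step the calculation gives a reaction energy of -9.3 kcal/mol at M06-2X/def2-TZVP and of -13.0 kcal/mol at ωB97M-V/def2-TZVP: a shift of -3.7 kcal/mol. Over 160 counted steps of this class, the shift has its median at -2.8 kcal/mol; -4.3 kcal/mol to -1.4 kcal/mol holds eight of ten; not among those counted, this step lies inside that span. For a further step in this class, take 2.8 kcal/mol off the value at M06-2X/def2-TZVP, and the result estimates that step's reaction energy at ωB97M-V/def2-TZVP, with a margin of 1.5 kcal/mol, that span's farthest reach from its median; it is the shift's spread that the margin measures: how near either level comes to the true value is another matter; a margin of more than half the median (1.5 kcal/mol on 2.8 kcal/mol) leaves the sign of the shift settled in eight cases of ten and its size open between -4.3 kcal/mol and -1.4 kcal/mol: what carries over is which way, not how far. On this step: -9.3 kcal/mol less 2.8 kcal/mol gives -12.1 kcal/mol; the value computed at ωB97M-V/def2-TZVP is -13.0 kcal/mol; the two values lie 0.9 kcal/mol apart, inside the margin; the rule aside, 3.7 kcal/mol separates the value at M06-2X/def2-TZVP from the value at ωB97M-V/def2-TZVP.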